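Read from the drawn reactant `COC1[CH2:1][N:4](C)[CH2:8]1`, the ring has four members: N4, the two methylene carbons C1 and C8 bonded to it, and one carbon opposite the nitrogen that bears a methoxy group. N4 carries a methyl group. C1 and C8 are both neighbours of the nitrogen and of the methoxy-bearing carbon, and each holds one of the hydrogens that take part, H1 on C1 and H8 on C8.

What has to happen to these atoms? The whole change is `COC1[CH2:1][N:4](C)[CH2:8]1>>COC1[CH-:1][N+:4](C)=[CH:8]1.[H][H]`. C1-H1 breaks, C8-H8 breaks, and H1-H8 forms, so a hydrogen molecule leaves. In the ring product `COC1[CH:8]=[N+:4](C)[CH-:1]1` the four-membered ring is kept, C1 is drawn with a negative charge, N4 with a positive one, and N4-C8 rises to a double bond.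

Which atoms are tied up at the saddle point? H1, C1, N4, C8 and H8 form a ring of five atoms there, closed by the growing contact between the two hydrogens.

How high is the climb, and how is it counted? For all that comes next, the level is B3LYP-D3(BJ)/def2-SVP in the gas phase and the energies are given in electronic energy, unless something else is named; a barrier is counted from the minimum at the reactant end of the path. On its own geometries the calculation gives a barrier of 77.7 kcal/mol in electronic energy above the minimum at the reactant end of the path at B3LYP-D3(BJ)/def2-SVP in the gas phase. Where does the far end of the path lie? There the calculation gives a reaction energy of 72.4 kcal/mol in electronic energy between the minima at the two ends of the path at B3LYP-D3(BJ)/def2-SVP in the gas phase.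

How much do these values move when the saddle point and the minima on both sides are kept as optimised and only the energy is taken at another level? The level nearest in name comes next, and the calculation gives a barrier of 78.9 kcal/mol in electronic energy above the minimum at the reactant end of the path at B3LYP/def2-SVP//B3LYP-D3(BJ)/def2-SVP in the gas phase. As for the shift, going from B3LYP-D3(BJ)/def2-SVP to B3LYP/def2-SVP//B3LYP-D3(BJ)/def2-SVP, in electronic energy in the gas phase, raises the barrier, counted from the minimum at the reactant end of the path, by 1.2 kcal/mol. For the end of the path the calculation gives a reaction energy of 72.2 kcal/mol in electronic energy between the minima at the two ends of the path at B3LYP/def2-SVP//B3LYP-D3(BJ)/def2-SVP in the gas phase.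

What does the next level give? The calculation gives a barrier of 81.9 kcal/mol in electronic energy above the minimum at the reactant end of the path at M06-2X/def2-TZVP//B3LYP-D3(BJ)/def2-SVP in the gas phase. Set against the starting value, going from B3LYP-D3(BJ)/def2-SVP to M06-2X/def2-TZVP//B3LYP-D3(BJ)/def2-SVP, in electronic energy in the gas phase, raises the barrier, counted from the minimum at the reactant end of the path, by 4.2 kcal/mol. With it comes a reaction energy of 75.1 kcal/mol in electronic energy between the minima at the two ends of the path at M06-2X/def2-TZVP//B3LYP-D3(BJ)/def2-SVP in the gas phase.

And the remaining level? Here the calculation gives a barrier of 81.9 kcal/mol in electronic energy above the minimum at the reactant end of the path at ωB97M-V/def2-TZVP//B3LYP-D3(BJ)/def2-SVP in the gas phase. For the products' end it gives a reaction energy of 76.6 kcal/mol in electronic energy between the minima at the two ends of the path at ωB97M-V/def2-TZVP//B3LYP-D3(BJ)/def2-SVP in the gas phase. As for the shift of the climb, going from B3LYP-D3(BJ)/def2-SVP to ωB97M-V/def2-TZVP//B3LYP-D3(BJ)/def2-SVP, in electronic energy in the gas phase, raises the barrier, counted from the minimum at the reactant end of the path, by 4.2 kcal/mol.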